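The question is which bonds change in the reaction below and what its barrier comes to.

As drawn, `O=[C:1]1[CH2:6][C@H:5](c2ccc(Br)cc2)[CH2:4]1>>O=[C:1]=[CH2:6].Brc1ccc([CH:5]=[CH2:4])cc1` puts a carbonyl oxygen on C1, a para-bromophenyl group and one hydrogen on C5, and two hydrogens each on C4 and C6. As drawn, from left to right, this step is a [2+2] cycloreversion of a cyclobutanone to a ketene and an alkene.

The reactant `O=[C:1]1[CH2:6][CH:5](c2ccc(Br)cc2)[CH2:4]1` is one molecule with a ring of four carbon atoms. Going round that ring, C1 is joined to C6, C6 to C5, C5 to C4, and C4 back to C1. C1 is the carbonyl carbon, with the methylene carbons C6 and C4 as its two ring neighbours. C5 is the ring carbon with no bond to C1; it is joined to both methylene carbons and to the bromophenyl group. The bromine stands para on the benzene ring, and that ring is drawn alike on both sides of the arrow, as is the carbon-oxygen double bond on C1.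

Of the four ring bonds, two break: C6-C5 and C4-C1. These two share no atom. The remaining two, C6-C1 and C5-C4, also share no atom, and each rises to a double bond. The four-membered ring is gone, and one molecule has become two. The ketene `[CH2:6]=[C:1]=O` has C1 with double bonds to oxygen and to C6, and C6 is a terminal methylene carbon with its two hydrogens. The alkene `[CH2:4]=[CH:5]c1ccc(Br)cc1` has its new double bond between C5, bearing the bromophenyl group and one hydrogen, and C4, bearing two hydrogens.

Counted from the reactant at its lowest located minimum; in this class one molecule passes through the saddle point; all at B3LYP-D3(BJ)/def2-SVP in the gas phase, the geometries and harmonic frequencies too. Added here is the change in zero-point energy, the energy that a molecule's vibrations keep even at absolute zero. 39.6 kcal/mol in electronic energy, 37.6 kcal/mol with zero-point energy: a correction of -2.0 kcal/mol. 44 reactions counted for the class: a median correction of -2.2 kcal/mol, four in five between -2.6 kcal/mol and -2.0 kcal/mol. A margin of 0.4 kcal/mol around the electronic barrier less 2.2 kcal/mol took in at least four in five of these reactions: keep it for a further reaction. Here: 39.6 kcal/mol less 2.2 kcal/mol leaves 37.4 kcal/mol, against 37.6 kcal/mol computed: 0.2 kcal/mol apart, inside the margin.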